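How does this compound rearrange, and how high is its barrier?

Start with the drawing: `C[N:1]([CH2:5][CH:8]=[CH2:6])[C:4](C(F)(F)C(F)(F)F)=[CH2:2]>>C/[N:1]=[C:4](\C(F)(F)C(F)(F)F)[CH2:2][CH2:6][CH:8]=[CH2:5]`. On the left, N1 carries three carbon groups: a methyl group, the allyl chain through its methylene carbon C5, and C4. C4 in turn carries the pentafluoroethyl group and a double bond to C2, a methylene end. The allyl chain runs from C5 to C8, which bears one hydrogen, and on by a double bond to C6, the other methylene end. Read from one end to the other, the atoms C2, C4, N1, C5, C8 and C6 make a chain of six, with a double bond at each terminus and the single bond N1-C5 in the middle.

Now the right side. N1 still carries its methyl group, but C5 is gone from it, and N1 is joined to C4 by a double bond. C4 keeps the pentafluoroethyl group. C2 is now bonded to C6, and the former allyl chain ends in a double bond between C8 and C5. So the allyl unit has changed its point of attachment: it leaves nitrogen by C5 and arrives on carbon by C6, its opposite end.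

Bond by bond, C2-C6 forms and N1-C5 breaks. Each of the two double bonds on the left has a new place on the right. Between the two ends of the path lies a saddle point, where the reacting atoms form a ring of six atoms in a boat shape. The remaining question is the height of that saddle point.

No structure was relaxed in a solvent: each number there rests on single points at the gas-phase geometries and is set against the gas phase; energies are electronic, at B3LYP-D3(BJ)/def2-SVP, the barrier counted from the minimum at the reactant end of the path; 0.5 kcal/mol or less counts as about the same. The calculation finds a barrier of 34.4 kcal/mol in the gas phase for this rearrangement. C2 and C6 are the atoms joined by the new bond, N1 and C5 the atoms parted by the broken one. With the conductor-like model, acetonitrile lowers the barrier by 0.1 kcal/mol; toluene lowers it by 0.1 kcal/mol: both count as about the same as in the gas phase. With SMD, acetonitrile lowers the barrier by 0.6 kcal/mol; toluene lowers it by 0.4 kcal/mol: the second counts as about the same as in the gas phase. For each solvent the two continuum models, the conductor-like one and SMD, give barriers within 0.5 kcal/mol of each other. Charges are IAO charges. The labelled atoms are, as drawn, the methylene end C2, C4 with its pentafluoroethyl group, N1 with its methyl group, and the allyl carbons C5, C8 and C6; at them C2-C6 forms, N1-C5 breaks, C4-N1 rises to a double bond, C5-C8 rises to a double bond, C2-C4 drops to a single bond and C8-C6 drops to a single bond. Signs aside, the labelled atoms bear about as much charge at the transition state as at the reactant end of the path. Take 100 steps computed alike whose labelled atoms bear about as much charge, signs aside, at the transition state: acetonitrile in the conductor-like model lowers the barrier in 51 of them, leaves it about the same in 33 and raises it in 16; this step is among the 33 with about the same barrier; in SMD acetonitrile lowers this step's barrier.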